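`c1coc(C[C:2](Cc2ncco2)=[O+:4][O-:6])n1`

The bonds at issue are C2-O6 and C2-O4, in the step `c1coc(C[C:2](Cc2ncco2)=[O+:4][O-:6])n1>>c1coc(C[C:2]2(Cc3ncco3)[O:6][O:4]2)n1`. The step drawn here, read from left to right, is a closure of a carbonyl oxide to a dioxirane. On the reactant side, C2 is doubly bonded to O4, and O4 is singly bonded to the terminal oxygen O6. The drawing places a formal positive charge on O4 and a formal negative charge on O6, and the molecule as a whole carries no net charge. C2 bears two identical arms. Each arm is a methylene group attached to an oxazole ring, at the ring carbon that lies between the ring oxygen and the ring nitrogen. On the product side, C2-O6 forms, a new bond between the carbon and the oxygen that is terminal in the reactant. C2-O4 drops to a single bond. No bond is lost outright in the drawing: what is gone from C2-O4 is its second bond. C2 carries four single bonds on the product side, and O6 carries two. Both oxygens are formally uncharged in the dioxirane. The product holds a three-membered ring of one carbon and two oxygens. Each side of the step holds one molecule, and the two molecules are isomers.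

The two reaction energies told here are taken between the reactant and the product, each at its lowest located minimum, as the product side's energy less the reactant side's; in this class one molecule becomes another; geometries, harmonic frequencies and energies are all computed at B3LYP-D3(BJ)/def2-SVP in the gas phase; free energies are for ideal gases at 298.15 K, each species at 1 atm; the entropy term of a correction is minus that temperature times the change of entropy, so a loss of entropy gives it a plus sign. This step has an electronic reaction energy of -19.3 kcal/mol; in free energy it stands at -18.6 kcal/mol: a correction of +0.7 kcal/mol. +0.2 kcal/mol is the entropy term by itself: with the count of molecules unchanged, translation carries over and rotation nearly so; beside the entropy term stands +0.5 kcal/mol of zero-point energy and thermal enthalpy. Over 17,607 computed steps of every class in which one molecule becomes another (up to 26 non-hydrogen atoms), the corrections have their median at +0.1 kcal/mol; -1.6 kcal/mol to +3.1 kcal/mol holds four in five; for any such step of a class not counted here the rule by the count of molecules lets the electronic reaction energy stand as the estimate; margin 3.0 kcal/mol. Taken by itself, this class has 32 counted steps with a median correction of +1.1 kcal/mol, and +0.3 kcal/mol to +1.6 kcal/mol holds four in five; the step told here stands inside that range. The class's own rule puts the reaction energy in free energy of a further step of the class at its electronic reaction energy plus 1.1 kcal/mol, margin 0.8 kcal/mol, and at least four in five of the counted corrections lie that near the median; it is the correction's spread that the margin measures: how accurate the reaction energy is at this level is another matter; a class whose margin is over half of its median (0.8 kcal/mol on 1.1 kcal/mol) settles the correction's sign in four cases of five and leaves its size between +0.3 kcal/mol and +1.6 kcal/mol: the sign carries over, the amount does not. This step by the count of molecules: -19.3 kcal/mol unchanged, against -18.6 kcal/mol from the calculation, a gap of 0.7 kcal/mol, inside the count's margin of 3.0 kcal/mol. The class's rule yields -19.3 kcal/mol plus 1.1 kcal/mol, that is -18.2 kcal/mol, and leaves 0.4 kcal/mol to the computed -18.6 kcal/mol: inside the class's margin of 0.8 kcal/mol; on this step the class's rule is the closer of the two.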